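A: Start with the drawn reactant, `N[CH:7]1[C:5](=O)[O:2][CH2:3]1`. It is a ring of four atoms: C7, C5, O2 and C3. C7 carries an amino group and one hydrogen. C5 carries the carbonyl oxygen outside the ring. O2 is the ring oxygen, and C3 is a methylene carbon joined to O2 and C7.

B: And the products?

A: `N[CH:7]=[C:5]=O` and `[O:2]=[CH2:3]`. The ring splits into two fragments, each keeping two of the ring atoms. C7-C3 breaks and C5-O2 breaks. C7-C5 rises to a double bond, and C3-O2 rises to a double bond. The amino group stays on C7 throughout, and the outer carbonyl stays on C5.

B: So the reacting atoms are exactly the four of the ring. What is open, then?

A: Three things. How high is the climb? Where on the path does the transition state lie? And how do the two breaking bonds stand at given points of the path?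

B: Fix the conventions, please.

A: For the energies, the level is B3LYP-D3(BJ)/def2-SVP in the gas phase and the energies are given in electronic energy, unless something else is named; a barrier is counted from the minimum at the reactant end of the path. For the bonds, by bond order is meant the Wiberg bond order in the IAO basis, by charge the IAO charge.

B: Then walk the path from the reactant end. What do I look at in the ring?

A: Look at the two ring bonds that must go, the carbon-carbon one next to the amino group and the carbon-oxygen one next to the carbonyl. The calculation gives the following for the molecule: 26% into the stretch of the path in which the bonds change, the electronic energy at B3LYP-D3(BJ)/def2-SVP in the gas phase stands at 24.6 kcal/mol above the minimum at the reactant end of the path; C7-C3 is 1.90 Å long (bond order 0.72), C5-O2 is 1.39 Å long (0.95).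

B: Does each of these two bonds have a point where its change is at the middle?

A: Yes, for the carbon-carbon bond, C7-C3 reaches half of its change at 51% of the stretch of the path in which the bonds change. For the carbon-oxygen bond, C5-O2 reaches half of its change at 67% of that stretch.

B: Is there any stop on the way, an intermediate with one bond gone?

A: According to the calculation, the path runs in one stage.

B: Now the top. Where is it?

A: In the calculation, the transition state comes at 76% of the stretch of the path in which the bonds change. Also, judged by how far the bond changes have come, the transition state is late.

B: And its height?

A: The calculation gives a barrier of 51.4 kcal/mol in electronic energy above the minimum at the reactant end of the path at B3LYP-D3(BJ)/def2-SVP in the gas phase.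

B: Is there a second level on the same geometry?

A: There is, and it gives a barrier of 57.9 kcal/mol in electronic energy above the minimum at the reactant end of the path at ωB97M-V/def2-TZVP//B3LYP-D3(BJ)/def2-SVP in the gas phase.

B: Then go past the top. What is left to look at?

A: The same two distances across what was the ring, now between the two fragments, and the energy there. At the end of the stretch the calculation shows this state of the fragments: 100% into the stretch of the path in which the bonds change, the electronic energy at B3LYP-D3(BJ)/def2-SVP in the gas phase stands at 45.0 kcal/mol above the minimum at the reactant end of the path; C7-C3 is 2.72 Å long (bond order 0.05), C5-O2 is 2.32 Å long (0.07).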